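In the reaction `O=S(=O)(c1ccccc1)[N:3]=[N+:9]=[N-:1].FC(F)(F)[C:4]#[CH:6]>>O=S(=O)(c1ccccc1)[n:3]1[n:9][n:1][c:4](C(F)(F)F)[cH:6]1`, two bonds have to be made, N3-C6 and N1-C4, and none has to be broken. The step drawn here, read from left to right, is a 1,3-dipolar cycloaddition of an azide to an alkyne. The azide is `O=S(=O)(c1ccccc1)[N:3]=[N+:9]=[N-:1]`, an unbranched chain of three nitrogen atoms in which N3 is joined to N9 and N9 to N1. N3 carries the benzenesulfonyl group, whose sulfur bears two oxygen atoms and a phenyl ring. N9, in the middle of the chain, has the formal positive charge, and N1, the bare end, has the formal negative charge. The alkyne is `FC(F)(F)[C:4]#[CH:6]`, a three-carbon molecule whose triple bond joins C4 and C6. C4 carries the trifluoromethyl group and C6 carries the terminal hydrogen. The two new bonds join the ends of the azide to the ends of the triple bond in one definite pairing: N3, the nitrogen with the sulfonyl group, bonds to C6, the carbon with the hydrogen, and N1, the bare nitrogen, bonds to C4, the carbon with the trifluoromethyl group. The product `O=S(=O)(c1ccccc1)[n:3]1[n:9][n:1][c:4](C(F)(F)F)[cH:6]1` holds a new five-membered triazole ring of three nitrogen and two carbon atoms, and it has no formal charges; N3 now bears the sulfonyl group and two ring neighbours, while N1 has gained C4 as its new neighbour. One level throughout, B3LYP-D3(BJ)/def2-SVP, gas phase, geometries and harmonic frequencies included; in this class two molecules meet at the saddle point; each barrier is taken from the separated molecules. A barrier with zero-point energy is the electronic barrier plus the change in the energy that vibrations retain at absolute zero. A correction of +0.6 kcal/mol leads from this step's barrier of 12.1 kcal/mol in electronic energy to 12.7 kcal/mol with zero-point energy. Four in five of 177 counted steps of the class show a correction from +0.5 kcal/mol to +0.9 kcal/mol, median +0.7 kcal/mol; this step's correction lies inside that range. With only the electronic barrier of a further step in hand: add 0.7 kcal/mol, keep 0.2 kcal/mol as margin; at least four of five counted steps lay inside. 12.1 kcal/mol plus 0.7 kcal/mol makes 12.8 kcal/mol; computed: 12.7 kcal/mol; the gap, 0.1 kcal/mol, lies inside the margin.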